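What does this step cost, and what do I allow for on a next step of its kind?

Let us begin with what sits at the reacting atoms in the drawing: `CC(C)(C)c1ccc([C:2](=[O:7])[SiH3:5])cc1>>CC(C)(C)c1ccc([C:2][O:7][SiH3:5])cc1`. C2 is the carbonyl carbon, and it has three neighbours: O7 through a double bond, Si5 through a single bond, and a benzene ring. That ring bears a tert-butyl group para to C2. Si5 carries three hydrogens besides its bond to C2, and O7 has no neighbour other than C2.

The step drawn here, read from left to right, is a 1,2-shift of silicon from carbon to oxygen in an acylsilane.

Three bonds are involved. The Si5-C2 bond breaks, the Si5-O7 bond forms, and the C2-O7 bond drops to a single bond. In the product, O7 is a bridge between C2 and Si5. C2 is left with two bonds, one to O7 and one to the ring, as a divalent carbon with no hydrogen on it.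

Barriers from the reactant at its lowest located minimum, in electronic energy, in the gas phase, on geometries optimised at B3LYP-D3(BJ)/def2-SVP.

The barrier of this step: 33.3 kcal/mol at B3LYP/def2-SVP; 34.7 kcal/mol at B3LYP-D3(BJ)/def2-SVP; the move, +1.4 kcal/mol.

For that change the class's median is +1.4 kcal/mol over 87 steps computed alike; eight of ten lie between +0.6 kcal/mol and +2.0 kcal/mol; this step lies inside that span.

For a next step of this class computed alike, add the class's median to its barrier at B3LYP/def2-SVP and allow 0.8 kcal/mol either way for the barrier at B3LYP-D3(BJ)/def2-SVP: in the class itself that held for eight of ten or more of the steps.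

If nothing is added, this step's barrier at B3LYP/def2-SVP is 1.4 kcal/mol off the one at B3LYP-D3(BJ)/def2-SVP; the class's median added gives a sum of 34.7 kcal/mol, 0.0 kcal/mol away: within the allowance.

This step does not belong to the 87 steps counted.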